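The bonds to be made and broken stand in the labelled reaction `[H]/N=[C:9](\N[C:2](C)=[O:1])[C:3](C)=O>>[H]/N=[C:9]1\N[C@:2]1(C)[O:1][C:3](C)=O`. C9-C2 forms, C3-O1 forms, C9-C3 breaks, and C2-O1 drops to a single bond. The bonds that change in this step: a carbon-carbon bond forms, a carbon-oxygen bond forms, a carbon-carbon bond breaks and a carbon-oxygen double bond becomes a single bond; the members of its class, steps that start from one molecule, drawn from two public data sets and recomputed here, share this pattern. In the steps of one class the same bonds change and the same ones share an atom; the members have at most 10 non-hydrogen atoms. The reactant is an open chain built on C9. This carbon carries a double bond to a nitrogen that bears hydrogen, a single bond to a second nitrogen, and a single bond to C3. C3 is a ketone carbon with a methyl group and a doubly bonded oxygen. The second nitrogen also bears hydrogen and belongs to an amide, whose carbonyl carbon C2 carries a methyl group and the doubly bonded O1. C2 and C9 are both attached to this amide nitrogen. At the saddle point C9, C2, O1 and C3 form a ring of four atoms. New in the product `[H]/N=[C:9]1\N[C@:2]1(C)[O:1][C:3](C)=O` is a ring of three atoms, made up of C9, C2 and the former amide nitrogen, with the imine nitrogen outside it on C9. C2 now bears O1 beside its methyl group and its two ring neighbours, and O1 links C2 to C3, the carbonyl carbon of an acetate group. The geometries come from B3LYP-D3(BJ)/def2-SVP; the barriers, electronic energies in the gas phase, count from the minimum at the reactant end of the path. At B3LYP-D3(BJ)/def2-SVP this step's barrier is 93.7 kcal/mol, at ωB97M-V/def2-TZVP 92.1 kcal/mol: a move by -1.6 kcal/mol. The 119 steps of its class computed alike show -0.3 kcal/mol in the median for that change, eight of ten between -3.0 kcal/mol and +3.2 kcal/mol: this step lies inside that span. A small median move, -0.3 kcal/mol: the allowance is what to mind; take the barrier at B3LYP-D3(BJ)/def2-SVP of a next step computed alike and add the median of its class; the barrier at ωB97M-V/def2-TZVP should lie within 3.5 kcal/mol of that: it held in eight of ten or more of these steps. On this step itself the barrier at B3LYP-D3(BJ)/def2-SVP lies 1.6 kcal/mol from the one at ωB97M-V/def2-TZVP; the median added brings it to 93.4 kcal/mol, 1.3 kcal/mol away: within the allowance. The 119 steps counted include this step.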